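`CC(=O)[C:2](C)=[N+:6]=[N-:3].N#CC[C:7]#[CH:9]>>CC(=O)[C@@:2]1(C)[N:6]=[N:3][CH:9]=[C:7]1CC#N`

`CC(=O)[C:2](C)=[N+:6]=[N-:3].c1cc([C:7]#[CH:9])ccn1>>CC(=O)[C@@:2]1(C)[N:6]=[N:3][CH:9]=[C:7]1c1ccncc1`

As drawn, from left to right, either reaction is a 1,3-dipolar cycloaddition of a diazo compound to an alkyne.

What stays the same in both reactions is the diazo ketone `CC(=O)[C:2](C)=[N+:6]=[N-:3]`. Its C2 carries a methyl group and an acetyl group and is double-bonded to N6, which bears the positive charge, while the end atom N3 bears the negative charge. Both alkynes are terminal, with the triple bond C7-C9 and a hydrogen on C9. In the cyanomethyl member the alkyne is `[CH:9]#[C:7]CC#N`, and in the 4-pyridyl member it is `[CH:9]#[C:7]c1ccncc1`. In both reactions C2-C7 forms and N3-C9 forms. C2-N6 drops to a single bond, and C7-C9 drops to a double bond. No bond breaks outright. The one group that changes stands directly on C7, an atom that takes a new bond. In the cyanomethyl member it is a methylene carrying a cyano group, joined to C7 through the methylene carbon. In the 4-pyridyl member it is a pyridine ring, joined to C7 through the ring carbon opposite the ring nitrogen. The products are `CC(=O)[C@@:2]1(C)[N:6]=[N:3][CH:9]=[C:7]1CC#N` and `CC(=O)[C@@:2]1(C)[N:6]=[N:3][CH:9]=[C:7]1c1ccncc1`, in that order. Each has a five-membered ring of C2, N6, N3, C9 and C7, with a nitrogen-nitrogen double bond and a carbon-carbon double bond. C2 keeps its methyl and acetyl groups, and the changed group stays on C7, next to C2.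

A barrier means, for both members, the height above the separated molecules; electronic energy and the level B3LYP-D3(BJ)/def2-SVP apply to every barrier here; gaps of 1.0 kcal/mol or less are left uncalled; each structure is the one optimised in the gas phase, with the solvent model added by a single-point calculation. In the gas phase the calculation gives 11.1 kcal/mol for the cyanomethyl member and 12.0 kcal/mol for the 4-pyridyl member; at 0.9 kcal/mol apart the two are too close to call. The cyanomethyl member comes to a barrier of 14.7 kcal/mol in a conductor-like polarizable continuum model of acetonitrile, the 4-pyridyl member to one of 13.5 kcal/mol; between the two lies a gap of 1.2 kcal/mol, the 4-pyridyl member being the lower. The barriers move by +3.6 kcal/mol for the cyanomethyl member and by +1.5 kcal/mol for the 4-pyridyl member between the gas phase and the conductor-like model of acetonitrile: the gap (the 4-pyridyl member's barrier less the cyanomethyl member's) goes from +0.9 kcal/mol to -1.2 kcal/mol and so moves by 2.1 kcal/mol. Over 326 counted pairs, made of 312 reactions of this class, the median size of a barrier's move is 1.5 kcal/mol, that of a gap's move 0.6 kcal/mol; 1.4 kcal/mol or less is the move of eight gaps in ten; 225 of the pairs have a gap that is called in the gas phase: in the conductor-like model of acetonitrile the order is kept in 203 of these, turned round in 1 and too close to call in 21; the count takes in this pair too. Where a further pair of the class comes in, the gap in the gas phase carries over to the conductor-like model of acetonitrile as it is, within 1.4 kcal/mol in eight cases of ten; against a gap's 0.6 kcal/mol, a barrier's own median move is 1.5 kcal/mol: twice as much or more; these numbers are on the change of medium alone, not on how true the continuum model is. Here the gap moves by 2.1 kcal/mol, which is beyond the allowance of 1.4 kcal/mol; too close to call in the gas phase, the pair's order is called in the conductor-like model of acetonitrile: the 4-pyridyl member has the lower barrier.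

How often such an estimate holds was counted on some computed cases of the class; for further cases it may hold less often.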